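`C[CH:8](C)[S:3][S@@:2](c1ccc(Br)cc1)=[O:5]`

The bonds that have to be made and broken are H8-O5, H8-C8 and S3-S2, and all three are read off the reaction as drawn: `C[CH:8](C)[S:3][S@@:2](c1ccc(Br)cc1)=[O:5]>>C[C:8](C)=[S:3].Brc1ccc([S:2][OH:5])cc1`. As drawn, from left to right, this step is a syn elimination of a thiosulfinate over five centres, giving a thiocarbonyl compound and a sulfenic acid. The reactant is one molecule built on two sulfur atoms joined to each other. S3 carries an isopropyl group through C8, a carbon that bears two methyl groups and the hydrogen H8. S2 is the stereocentre of the drawing: it bears O5, drawn with a double bond, and a phenyl ring with a bromine atom para to S2. H8, C8, S3, S2 and O5 make up a chain in the reactant, and at the saddle point these reacting atoms form a ring of five atoms. The H8-C8 bond breaks, and S3-S2 breaks. C8-S3 rises to a double bond, which leaves C8 with that double bond and its two methyl groups. H8-O5 forms and S2-O5 drops to a single bond, which gives the sulfenic acid a hydroxyl group on S2, beside the aryl ring. In this class one molecule passes through the saddle point; its barriers here are measured from the reactant at its lowest located minimum, at B3LYP-D3(BJ)/def2-SVP, gas phase, on that level's own geometries and harmonic frequencies. A barrier with zero-point energy is the electronic barrier plus the change in the energy that vibrations retain at absolute zero. -3.9 kcal/mol: that is the correction of this step, whose barrier is 17.2 kcal/mol in electronic energy and 13.3 kcal/mol with zero-point energy. The class is counted over 96 steps: their median correction is -3.5 kcal/mol, and four in five of them fall between -3.9 kcal/mol and -3.3 kcal/mol; the step told here lies at the lower end of that range. To estimate a further step of this class, take 3.5 kcal/mol off its electronic barrier and expect to be within 0.4 kcal/mol, as for at least four in five counted steps. 17.2 kcal/mol less 3.5 kcal/mol leaves 13.7 kcal/mol; computed: 13.3 kcal/mol; the gap, 0.4 kcal/mol, lies inside the margin. The def2-SVP basis is too small for the bonds of oxidised sulfur. With the geometries unchanged, a better level, ωB97M-V/def2-TZVP, gives this step an electronic barrier of 30.0 kcal/mol.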